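Silicon and an aryl ring sit at opposite ends of a three-carbon chain in the drawn reaction: `C[SiH:8](C)[CH2:7]/[CH:9]=[CH:6]/c1ccccc1Cl>>C[SiH:8](C)[C@@H:6](c1ccccc1Cl)[CH:9]=[CH2:7]`. As drawn, from left to right, this step is a 1,3-silyl shift of an allylsilane.

In the starting material, Si8 carries two methyl groups and one hydrogen, and its fourth bond goes to C7, a methylene carbon. C7 is joined to C9 by a single bond, and C9 is joined to C6 by a double bond. C9 and C6 each carry one hydrogen. The alkene is drawn trans, with C7 and the aryl ring on opposite sides of the double bond. The aryl group on C6 is a benzene ring with a chlorine on the ring carbon next to the point of attachment, an ortho chlorine. As drawn, the ring and its chlorine stay out of the bond changes.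

Four bonds change in this step. Si8-C7 breaks and Si8-C6 forms, taking the silyl group from one end of the three-carbon chain to the other. C7-C9 rises to a double bond, and C9-C6 drops to a single bond. The product is new in two places: a terminal vinyl group now stands on C6, and C6 is a saturated carbon bearing silicon, hydrogen, the aryl ring and that vinyl group. These are four different groups, and the product is drawn as one defined stereoisomer at C6.

Geometries from B3LYP-D3(BJ)/def2-SVP; on them electronic energies in the gas phase, barriers from the reactant at its lowest located minimum.

-0.8 kcal/mol: by so much this step's barrier moves from B3LYP-D3(BJ)/def2-SVP, 46.4 kcal/mol, to B3LYP-D3(BJ)/def2-TZVP, 45.6 kcal/mol.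

The class's own record, 138 steps computed alike: a median move of -1.3 kcal/mol, eight of ten from -1.6 kcal/mol to -0.9 kcal/mol: this step lies over the upper end of that span.

The barrier at B3LYP-D3(BJ)/def2-SVP with the class's median added came within 0.4 kcal/mol of the barrier at B3LYP-D3(BJ)/def2-TZVP in eight of ten or more of these steps: allow for as much on a next step of the class.

For this step the sum did not come within the allowance: 45.1 kcal/mol, 0.5 kcal/mol from its barrier at B3LYP-D3(BJ)/def2-TZVP; taken as it is, the barrier at B3LYP-D3(BJ)/def2-SVP misses that at B3LYP-D3(BJ)/def2-TZVP by 0.8 kcal/mol; this step is itself among the 138 steps counted.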